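What barrier does the step `C[C:2]1=[C:7](c2ccncc2)[CH2:5][C:4](=O)[O:1][CH2:9]1>>C[C:2]([C:7](c1ccncc1)=[CH2:5])=[CH2:9].O=[C:4]=[O:1]` face, how long are C5-C4 and C9-O1 at its transition state, and where on the path does that transition state lie?

The forecaster thought that the six-membered ring would open in one event, with C5-C4 and C9-O1 cleaving together to release carbon dioxide and leave a conjugated diene built from C9, C2, C7 and C5. It pictured six electrons moving in a cyclic array through a single transition state. The forecaster reasoned that breaking C5-C4 would put radical or anionic character on C5 next to the pyridyl-bearing C7 and that this bond could lengthen readily. The forecaster argued that the methyl group on C2 would mildly stabilise growing unsaturation next to C9. The forecaster expected C9-O1 to be the more advanced of the two and to be the longer at the transition state. It assumed that both bonds would be stretched beyond their equilibrium values and still unbroken, with carbon dioxide still bent and partly bound. The forecaster judged that this loss of carbon dioxide would need forcing thermal conditions. It inferred its figure for the barrier from that. It concluded that with both bonds at a like stage of breaking the transition state should sit centrally between reactant and product.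

As drawn, from left to right, this step is a retro-hetero-Diels-Alder loss of carbon dioxide from a 3,6-dihydro-2-pyranone to a diene.

In the drawn reactant C4 carries the carbonyl oxygen and is bonded to O1, C2 carries the methyl group, and C7 carries the pyridyl ring. As drawn, C5-C7 and C2-C9 each rise to a double bond, O1-C4 rises to a double bond in carbon dioxide, and C7-C2 drops to a single bond.

Start with C5-C4, the ring bond to the carbonyl carbon. The calculation has C5-C4 at 1.52 Å at the reactant end of the path and C5-C4 at 1.73 Å at the transition state. The forecast of 2.10 Å for C5-C4 came out 0.37 Å too long. The carbon-oxygen bond comes next, and the optimised structures show C9-O1 at 1.43 Å at the reactant end of the path and C9-O1 at 2.23 Å at the transition state. The forecast of 2.20 Å for C9-O1 came out 0.03 Å too short, which counts as a hit.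

How far has each bond come? By bond order is meant the Wiberg bond order in the IAO basis, by charge the IAO charge, at B3LYP-D3(BJ)/def2-SVP. The bond order of C9-O1 at the transition state, 0.26, is smaller than that of C5-C4, 0.65, and at the transition state, C9-O1 is further along than C5-C4. Elsewhere in the ring the computed structure has C5-C7 with a bond order of 1.24 at the transition state, C2-C9 with a bond order of 1.50 and O1-C4 with a bond order of 1.51. The bond between the two ring carbons bearing the substituents appears as C7-C2 with a bond order of 1.33. C5-C4 has made 33% of its change in bond order, and C9-O1 has made 72% of its change in bond order. The breaking is more uneven than the forecaster guessed when it put both bonds at a like stage. The two breaking bonds have made 52% of their change in bond order on average, and the structure has a synchronicity of 0.62 at the transition state. The path has a single stage. The blind forecast that the transition state would be central holds: the transition state is central.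

What remains is the energy. The level is ωB97M-V/def2-TZVP//B3LYP-D3(BJ)/def2-SVP in the gas phase and the energies are given in electronic energy, unless something else is named; a barrier is counted from the reactant at its lowest located minimum. For the step as a whole the balance is a reaction energy in electronic energy between the separate, relaxed molecules of the two sides at ωB97M-V/def2-TZVP//B3LYP-D3(BJ)/def2-SVP in the gas phase that comes to 2.7 kcal/mol. For the climb the calculation yields a 45.2 kcal/mol barrier in electronic energy above the reactant at its lowest located minimum at ωB97M-V/def2-TZVP//B3LYP-D3(BJ)/def2-SVP in the gas phase. The blind forecast of 43.0 kcal/mol for the barrier in electronic energy above the reactant at its lowest located minimum at ωB97M-V/def2-TZVP//B3LYP-D3(BJ)/def2-SVP in the gas phase came out 2.2 kcal/mol too low.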